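`O=[N+]([O-])c1ccc[c:7]([C:4](=O)[N:5]=[N+:6]=[N-:3])c1`

Start with what is on the page. The starting material is an acyl azide on a benzene ring that also carries a nitro group. C7 is the ring carbon holding the carbonyl carbon C4, and the nitro group sits meta to C7. C4 bears the carbonyl oxygen and N5, and from N5 the azide chain runs through N6 to the terminal nitrogen N3. So the reacting atoms make a short chain: ring carbon, carbonyl carbon, then three nitrogens. The nitro group takes no part in the drawn change, and its atoms carry no labels.

The step as drawn is `O=[N+]([O-])c1ccc[c:7]([C:4](=O)[N:5]=[N+:6]=[N-:3])c1>>[N:3]#[N:6].O=[N+]([O-])c1ccc[c:7]([N:5]=[C:4]=O)c1`. The step drawn here, read from left to right, is a Curtius rearrangement.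

Now compare the two sides atom by atom. C7-C4 breaks, N5-N6 breaks, and C7-N5 forms. In the same step N6-N3 rises to a triple bond, and C4-N5 rises to a double bond, so C4 ends up between N5 and its oxygen in an isocyanate group. N6 and N3 leave as `[N:3]#[N:6]`, and the ring with C4, N5 and the oxygen remains as `O=[C:4]=[N:5][c:7]1cccc([N+](=O)[O-])c1`. Notice that the aryl group moves from C4 to N5: the nitrogen it lands on is the very one that is losing N6.

The terms come next. Energies are given in electronic energy at B3LYP-D3(BJ)/def2-SVP in the gas phase, unless something else is named, and a barrier is counted from the minimum at the reactant end of the path. By bond order is meant the Wiberg bond order in the IAO basis, by charge the IAO charge.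

How high is the climb out of `[N-]=[N+]=NC(=O)c1cccc([N+](=O)[O-])c1`? The calculation gives a barrier of 41.3 kcal/mol at B3LYP-D3(BJ)/def2-SVP in the gas phase, in electronic energy, above the minimum at the reactant end of the path. Beside it stands a barrier of 32.0 kcal/mol at ωB97M-V/def2-TZVP//B3LYP-D3(BJ)/def2-SVP in the gas phase, in electronic energy, above the minimum at the reactant end of the path.

Where does the transition state lie? 23% of the stretch of the path in which the bonds change lies before the transition state. The three bonds to look at there are C7-N5, C7-C4 and N5-N6. Once 23% of the stretch of the path in which the bonds change lies behind, the electronic energy at B3LYP-D3(BJ)/def2-SVP in the gas phase has come to 41.3 kcal/mol above the minimum at the reactant end of the path; C7-N5 measures 2.11 Å (bond order 0.18), C7-C4 measures 1.56 Å (0.79), N5-N6 measures 1.79 Å (0.49).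

Is this transition state early or late? At the transition state the three forming and breaking bonds stand, on average, at 35% of their change in bond order; under 40% counts as early and over 60% as late, so it is early; the per cent of the stretch measures something else, the place on the way.

Do the bonds change together, or one after the other? Along the path N5-N6 changes before C7-N5, and along the path C7-C4 lags behind N5-N6. Bond by bond, N5-N6 reaches half of its change at 17% of the stretch of the path in which the bonds change, C7-C4 reaches half of its change at 44% of that stretch and C7-N5 reaches half of its change at 45% of that stretch. The path has a single stage.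

Next, the atoms to watch are C7 and N5. Once 49% of the stretch of the path in which the bonds change lies behind, the electronic energy at B3LYP-D3(BJ)/def2-SVP in the gas phase has come to 19.6 kcal/mol above the minimum at the reactant end of the path; C7-N5 measures 1.76 Å (bond order 0.61), C7-C4 measures 1.71 Å (0.43), N5-N6 measures 2.24 Å (0.05). At 49% of that stretch the path is not yet at its end: the energy there lies 66.1 kcal/mol above the minimum at the product end of the path. The whole step comes out with a -46.5 kcal/mol reaction energy at B3LYP-D3(BJ)/def2-SVP in the gas phase, in electronic energy, between the minima at the two ends of the path. On the same geometries the more reliable ωB97M-V/def2-TZVP gives this step a reaction energy of -54.5 kcal/mol.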